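The exam question: how high is the barrier of the step `Cl[C:8]1=[CH:6][CH2:7][CH2:5][CH:9]=[CH:13]1.O=C1OC(=O)[CH:1]=[CH:3]1>>Cl[c:8]1[cH:6][cH:7][cH:5][cH:9][cH:13]1.O=C1OC(=O)[CH2:1][CH2:3]1`, and how many numbers can carry that name for one saddle point?

Two bonds have to form, H7-C3 and H5-C1, and two have to break, H7-C7 and C5-H5. H7 is bonded to C7 and H5 to C5, and C7 and C5 are neighbours in the six-membered ring of `Cl[C:8]1=[CH:6][CH2:7][CH2:5][CH:9]=[CH:13]1`, whose chlorine stands on C8. The two receiving carbons, C3 and C1, are neighbours too: they are the alkene carbons of the five-membered ring of `O=C1[CH:3]=[CH:1]C(=O)O1`, and C3-C1 drops to a single bond. H7 moves from C7 to C3, and H5 moves from C5 to C1. The chlorine-bearing ring ends as the ring of `Clc1ccccc1`, and the other molecule ends as `O=C1CCC(=O)O1`, its ring oxygen and two carbonyl groups unchanged. As drawn, from left to right, this step is a transfer of two hydrogens from a dihydroarene to an alkene, drawn as one step.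

Three things remain open from these structures alone. How high does the saddle point stand above the two separated molecules? What happens to that height when the geometries stay as they are and only the level of theory changes? And what energy separates the two ends of the path?

Every figure needs its reference point. Barriers are counted from the separated molecules; unless something else is named they are given in electronic energy, in the gas phase, at ωB97M-V/def2-TZVP//B3LYP-D3(BJ)/def2-SVP. For this saddle point the calculation yields a barrier of 29.9 kcal/mol in electronic energy above the separated molecules at ωB97M-V/def2-TZVP//B3LYP-D3(BJ)/def2-SVP in the gas phase.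

The geometries can now stay untouched while only the level of theory is exchanged. With the saddle point and the minima on both sides kept as optimised at B3LYP-D3(BJ)/def2-SVP, the barrier in electronic energy above the separated molecules in the gas phase comes to 18.3 kcal/mol at B3LYP-D3(BJ)/def2-SVP, 21.0 kcal/mol at B3LYP-D3(BJ)/6-31G(d), 21.9 kcal/mol at B3LYP-D3(BJ)/def2-TZVP, 27.2 kcal/mol at M06-2X/6-311+G(d,p) and 29.9 kcal/mol at ωB97M-V/def2-TZVP. Each of these can also be set against the level at which the geometries were optimised. To begin with, in electronic energy in the gas phase, the change from B3LYP-D3(BJ)/def2-SVP to B3LYP-D3(BJ)/6-31G(d)//B3LYP-D3(BJ)/def2-SVP raises the barrier, counted from the separated molecules, by 2.7 kcal/mol. Next, in electronic energy in the gas phase, the change from B3LYP-D3(BJ)/def2-SVP to B3LYP-D3(BJ)/def2-TZVP//B3LYP-D3(BJ)/def2-SVP raises the barrier, counted from the separated molecules, by 3.6 kcal/mol. Then, in electronic energy in the gas phase, the change from B3LYP-D3(BJ)/def2-SVP to M06-2X/6-311+G(d,p)//B3LYP-D3(BJ)/def2-SVP raises the barrier, counted from the separated molecules, by 8.9 kcal/mol.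

The remaining question concerns where the step leads, from the two reactants to the two products. The step has a reaction energy in electronic energy between the minima at the two ends of the path at B3LYP-D3(BJ)/def2-SVP in the gas phase that comes to -39.6 kcal/mol. The calculation also finds a reaction energy in electronic energy between the minima at the two ends of the path at ωB97M-V/def2-TZVP//B3LYP-D3(BJ)/def2-SVP in the gas phase that comes to -38.7 kcal/mol.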